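`[Cl:8][C:5][Cl:9].CC[C:3]#[CH:7]`

An ethyl group sits on C3 of the alkyne `[CH:7]#[C:3]CC`, and C7, the other carbon of the triple bond, carries a hydrogen at the end of the chain. The partner, dichlorocarbene, `[Cl:8][C:5][Cl:9]`, consists of C5 with two chlorine atoms, Cl8 and Cl9, and nothing else. C5 has two bonds, no hydrogen and no formal charge as drawn. Each alkyne carbon has one substituent besides the triple bond: the ethyl group on C3, the hydrogen on C7. The two ends of the triple bond therefore carry different groups, and the other partner brings in a single carbon. The reaction as drawn is `[Cl:8][C:5][Cl:9].CC[C:3]#[CH:7]>>CC[C:3]1=[CH:7][C@:5]1([Cl:8])[Cl:9]`. In the product, C5 is bonded to both C3 and C7. C5-C7 forms, C5-C3 forms, and C7-C3 drops to a double bond. Nothing leaves: every atom of both partners stands in the one product, `CCC1=CC1(Cl)Cl`. A ring of three carbons closes, so the product is a cyclopropene. Its double bond joins the ethyl-bearing carbon to the hydrogen-bearing carbon, and the third ring carbon holds both chlorine atoms. The two carbons of the ethyl group stay outside the ring, and none of their bonds is among those that change. How high is the barrier to this ring closure?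

Energies are electronic, at B3LYP-D3(BJ)/def2-SVP; the barrier is counted from the complex of the two partners; each number in a solvent rests on single points at the gas-phase geometries and is set against the gas phase; 0.5 kcal/mol or less counts as about the same. The calculation gives the ring closure a barrier of 3.3 kcal/mol in the gas phase. For acetonitrile, the conductor-like model raises the barrier by 0.2 kcal/mol; SMD lowers it by 0.4 kcal/mol: both count as about the same as in the gas phase. For toluene, the conductor-like model raises the barrier by 0.1 kcal/mol; SMD lowers it by 0.5 kcal/mol: both count as about the same as in the gas phase. Acetonitrile and toluene leave the barrier about where the other does, 0.1 kcal/mol apart, both in the conductor-like model. The ethyl group stands on C3 in the alkyne and in the product alike. Charges are IAO charges. The labelled atoms are C3, C5, C7, Cl8 and Cl9 as drawn: C5-C7 and C5-C3 form at them, C7-C3 drops to a double bond, and C5 stays bonded to Cl8 and Cl9. Signs aside, the labelled atoms bear 0.13 e less charge at the transition state than at the reactant end of the path. Take 100 steps computed alike whose labelled atoms bear over 0.10 e less charge, signs aside, at the transition state: acetonitrile in the conductor-like model lowers the barrier in 31 of them, leaves it about the same in 38 and raises it in 31; this step is among the 38 with about the same barrier; in SMD acetonitrile leaves this step's barrier about the same.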